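Let us take this case in the order a forecaster had to take it. What could the forecaster see? Only the drawn structures, the list of bonds that change, and the question asked. What could it not see? Any number from the calculation.

Here is the step: `C[C:5]1=[N:6][CH2:8]C[O:1]1>>C[C-:5]=[N+:6]=[CH:8]C[OH:1]`. The reactant `C[C:5]1=[N:6][CH2:8]C[O:1]1` is a five-membered ring, and the product `C[C-:5]=[N+:6]=[CH:8]C[OH:1]` is an open chain with a formal negative charge on C5 and a formal positive charge on N6. Read off the changes with me. C5-O1 breaks, which opens the ring. C8-H8 breaks, and O1-H8 forms, so the hydrogen moves from carbon to oxygen. The reacting atoms H8, C8, N6, C5 and O1 make a ring of five atoms at the transition state.

How did the forecaster reason from this? The forecaster argued that a cycle of five atoms would be a bent and uncomfortable arrangement for a hydrogen shift. It reasoned that the hydrogen would have to travel a long way. The forecaster judged that the charge-separated cumulene product should be costly, and that the new hydroxyl group could not pay for the two bonds given up. From a costly product it expected a late transition state. It therefore expected the carbon-oxygen bond to be stretched a long way toward cleavage at the saddle point, and it expected the oxygen-hydrogen bond to be largely made there. For the barrier, the forecaster thought that a hydrogen shift through five centres coupled with ring opening should be expensive.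

Now to the calculation, geometry before energy. At the saddle point the calculation gives 1.17 Å for O1-H8 and 1.49 Å for C5-O1 and 1.75 Å for C8-H8 at the transition state. For reference, the ring starts with C5-O1 at 1.36 Å at the reactant end of the path and C8-H8 at 1.10 Å. How far has each bond come? A word on the measure: bond orders are Wiberg bond orders in the IAO basis and charges are IAO charges, at B3LYP-D3(BJ)/def2-SVP. By that measure, C8-H8 stands at 67% of its change in bond order at the transition state, and O1-H8 stands at 61% of its change in bond order. For the ring bond, C5-O1 stands at 19% of its change in bond order. As for the sequence, along the path C8-H8 and O1-H8 change together, and along the path C8-H8 changes before C5-O1. Over the whole set, the three forming and breaking bonds have made 49% of their change in bond order on average at the transition state.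

How high is the climb? The convention comes next: the level is ωB97M-V/def2-TZVP//B3LYP-D3(BJ)/def2-SVP in the gas phase and the energies are given in electronic energy, unless something else is named; a barrier is counted from the minimum at the reactant end of the path. The calculation gives a barrier of 91.6 kcal/mol in electronic energy above the minimum at the reactant end of the path at ωB97M-V/def2-TZVP//B3LYP-D3(BJ)/def2-SVP in the gas phase.

That leaves the verdicts, guess by guess. On the energy: the blind forecast of 68.0 kcal/mol for the barrier in electronic energy above the minimum at the reactant end of the path at ωB97M-V/def2-TZVP//B3LYP-D3(BJ)/def2-SVP in the gas phase came out 23.6 kcal/mol too low. On the look of the saddle point: the blind forecast that the transition state would be late does not hold: this is a central transition state. On the bond to the migrating hydrogen: the blind forecast of 1.25 Å for O1-H8 at the transition state came out 0.08 Å too long, which counts as a hit. On the ring bond: the forecast of 2.05 Å for C5-O1 came out 0.56 Å too long.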